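Reading the drawing for this one, `CN(C)C(=O)[C:3]1=[CH:2][C@H:4]2[CH:9]=[CH:7][C@@H:8]1[CH2:6][CH2:10]2>>CN(C)C(=O)[c:3]1[cH:2][cH:4][cH:9][cH:7][cH:8]1.[CH2:6]=[CH2:10]`: the dimethylamide group sits on C3, and C3 is bonded to the bridgehead carbon C8. The step drawn here, read from left to right, is a retro-Diels-Alder loss of an alkene from a bicyclooctadiene to an arene.

The reactant has two bridgeheads, C4 and C8, each carrying one hydrogen, and three two-carbon bridges run between them. In one bridge, C2 on C4 and C3 on C8 are joined by a double bond; C2 carries one hydrogen, and C3 carries none. In the second, C9 on C4 and C7 on C8 are also joined by a double bond. In the third, the methylene carbons C10 on C4 and C6 on C8 are joined by a single bond. Two bonds break, C4-C10 and C8-C6. C6-C10 rises to a double bond, and those two carbons leave as ethene. C2, C3, C4, C7, C8 and C9 already make up a six-membered ring in the reactant. Its bonds C4-C2, C4-C9, C3-C8 and C8-C7, single as drawn, and C2-C3 and C7-C9, double as drawn, become bonds of the benzene ring in the product.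

Barriers are told in electronic energy, at B3LYP-D3(BJ)/def2-SVP; a barrier is counted from the reactant at its lowest located minimum; the geometries are those optimised in the gas phase, and a solvent model enters by single-point energies on them. For this step the calculation gives a barrier of 28.1 kcal/mol in the gas phase and of 28.0 kcal/mol in a conductor-like polarizable continuum model of toluene; that makes a shift of -0.1 kcal/mol. Taking the 158 counted steps of the class together, the shift of the barrier has -0.4 kcal/mol as its median and -0.6 kcal/mol to -0.1 kcal/mol as the span of eight in ten; this step is one of the counted; it lies at the upper edge of that span. When a further step of the class is taken up, to get the barrier in the conductor-like model of toluene, take 0.4 kcal/mol off the one in the gas phase, the margin being 0.3 kcal/mol (so far does the span reach from its median); the margin tells how well the one medium's barrier can stand in for the other's, nothing on the continuum model's accuracy; with 0.3 kcal/mol of margin on 0.4 kcal/mol, eight cases of ten share the sign of the shift, while its size runs from -0.6 kcal/mol to -0.1 kcal/mol. This step's barrier by the rule is 28.1 kcal/mol less 0.4 kcal/mol, which is 27.7 kcal/mol; in the conductor-like model of toluene the calculation finds 28.0 kcal/mol; the two lie 0.3 kcal/mol apart, inside the margin; the barrier in the gas phase, left as it is, lies 0.1 kcal/mol from the value computed in the conductor-like model of toluene: nearer than the rule's estimate.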